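In the step `C[C:4](C)=[C:5](N)O[C:6](N)=[O:9]>>C[C:4]1(C)[O:9][C@:6]2(N)O[C@@:5]21N`, which bonds change between which atoms, and what margin belongs on the barrier of a further step of its class? C4 carries two methyl groups and is double-bonded to C5; C5 carries an amino group and an oxygen atom, and that oxygen links it to C6, which carries a second amino group and the carbonyl oxygen O9. A carbon-carbon bond forms, a carbon-oxygen bond forms, a carbon-carbon double bond becomes a single bond and a carbon-oxygen double bond becomes a single bond: this step and the other members of its class, steps that start from one molecule, taken from a public data set and computed anew, share this pattern of bonds. In the steps of one class the same bonds change and the same ones share an atom; the members have at most 9 non-hydrogen atoms. The reactant is one open chain, with a carbon-carbon double bond at one end and a carbamate group at the other, joined through the oxygen on C5. Two bonds form. C6-C5 forms between the carbonyl carbon and the amino-bearing carbon of the double bond, and C4-O9 forms between the carbon with the two methyl groups and the carbonyl oxygen. C5-C4 drops to a single bond, and C6-O9 drops to a single bond. New in the product are two rings that share the new C6-C5 bond: a four-membered ring of C4, O9, C6 and C5, and a three-membered ring of C5, C6 and the oxygen that linked them in the reactant. C5 and C6 now each bear an amino group, that ring oxygen and each other, with C4 as the fourth neighbour of C5 and O9 as the fourth neighbour of C6. B3LYP-D3(BJ)/def2-SVP, gas phase, for energies, geometries and harmonic frequencies alike; in this class one molecule passes through the saddle point, and both barriers count from the minimum at the reactant end of the path. The energy that vibrations keep at absolute zero, the zero-point energy, differs between starting point and saddle point: that difference is added to the electronic barrier. The electronic barrier of this step, 78.0 kcal/mol, becomes 76.7 kcal/mol with zero-point energy: the correction amounts to -1.3 kcal/mol. Four in five of 107 counted steps of the class show a correction from -2.5 kcal/mol to -1.0 kcal/mol, median -1.6 kcal/mol; this step's correction lies inside that range. A margin of 0.9 kcal/mol around the electronic barrier less 1.6 kcal/mol took in at least four in five of these steps: keep it for a further step. Here: 76.4 kcal/mol with the median correction, 76.7 kcal/mol by the calculation: 0.3 kcal/mol apart, inside the margin.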